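`CC[C@:6]12O[C@H:4]([CH:1]=[CH:2]1)[C:7](C(F)(F)F)=[C:9]2C(F)(F)F`

Look at C6-C2 and C4-C1 in `CC[C@:6]12O[C@H:4]([CH:1]=[CH:2]1)[C:7](C(F)(F)F)=[C:9]2C(F)(F)F>>CC[c:6]1o[cH:4][c:7](C(F)(F)F)[c:9]1C(F)(F)F.[CH:2]#[CH:1]`: which bonds have to be made here, and which have to be broken? As drawn, from left to right, this step is a retro-Diels-Alder loss of an alkyne from a 7-oxanorbornadiene to a furan.

Let's read the reactant, `CC[C@@:6]12[CH:2]=[CH:1][C@@H:4](O1)[C:7](C(F)(F)F)=[C:9]2C(F)(F)F`, atom by atom. You have a six-membered carbon ring, C6, C2, C1, C4, C7, C9, and one oxygen that bridges C6 and C4. What does each bridgehead carry? C6 bears an ethyl group and has no hydrogen, while C4 bears one hydrogen. C6 is also bonded to C2 and C9, and C4 to C1 and C7. Where are the double bonds? You find two of them, C1-C2 and C7-C9. C1 and C2 each carry one hydrogen, and C7 and C9 each carry a trifluoromethyl group.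

So what has to go? C6-C2 breaks and C4-C1 breaks, and these are the two bonds lost. Is there a new bond between atoms that were apart in the reactant? You will find none in this step. The two carbons C1 and C2 leave as ethyne, `[CH:2]#[CH:1]`, each with its hydrogen, and C1-C2 is now a triple bond. The other product is the furan, `CC[c:6]1o[cH:4][c:7](C(F)(F)F)[c:9]1C(F)(F)F`, whose five-membered ring runs through C6, the oxygen, C4, C7 and C9. In that ring, C6-C9 rises to a double bond, C7-C4 rises to a double bond, and C9-C7 drops to a single bond. C6 now bears just its ethyl group, and C4 just its hydrogen.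

The geometries come from B3LYP-D3(BJ)/def2-SVP; the barriers, electronic energies in the gas phase, count from the reactant at its lowest located minimum. +4.0 kcal/mol: by so much this step's barrier moves from M06-2X/def2-TZVP, 35.8 kcal/mol, to ωB97M-V/def2-TZVP, 39.8 kcal/mol. The class's own record, 193 steps computed alike: a median move of +3.8 kcal/mol, eight of ten from +3.3 kcal/mol to +4.4 kcal/mol: this step lies inside that span. A next step of this class computed alike: its barrier at M06-2X/def2-TZVP plus the class's median, give or take 0.6 kcal/mol, is what to expect at ωB97M-V/def2-TZVP: it held in eight of ten or more of these steps. This step's own sum, 39.6 kcal/mol, misses its barrier at ωB97M-V/def2-TZVP by 0.2 kcal/mol: within the allowance; with nothing added the two barriers lie 4.0 kcal/mol apart; this step is one of the 193 steps counted.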